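`c1n[cH:7][cH:1][nH]1`

What does a methoxy group on C1 do to a hydrogen shift that ends on that very carbon?

The two reactions are `c1n[cH:7][cH:1][nH]1>>C1=[N+]=[C-:7][CH2:1]N1` and `CO[c:1]1[nH]cn[cH:7]1>>CO[C@@H:1]1NC=[N+]=[C-:7]1`. In each, H7 leaves C7 and moves to the neighbouring ring carbon C1. C7-H7 breaks and C1-H7 forms. C1, C7 and H7 make up a ring of three atoms at the transition state. As drawn, the product carries a negative formal charge on C7 and a positive one on the adjacent nitrogen.

Where does the change sit? In the hydrogen member C1 bears a hydrogen atom, in the methoxy member a methoxy group. C1 is an atom that gains a bond, and it is directly joined to C7. The rest of the ring is identical in both.

How high is the climb, and does the new group move it? For what comes next, energies are given in electronic energy at ωB97M-V/def2-TZVP//B3LYP-D3(BJ)/def2-SVP in the gas phase, unless something else is named, and a barrier is counted from the minimum at the reactant end of the path. At this level of theory, the barrier for the hydrogen member, 78.4 kcal/mol, and that for the methoxy member, 77.8 kcal/mol, are about the same. Put as a difference, the barrier of the methoxy member and that of the hydrogen member lie 0.6 kcal/mol apart, which counts as about the same.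

How far has each bond come at the saddle point? A word on the measure: bond orders are Wiberg bond orders in the IAO basis, at B3LYP-D3(BJ)/def2-SVP. The methoxy group stands on C1. C1-H7 is the bond to ask about at the outset. The calculation gives that the share of its change in bond order that C1-H7 has made at the transition state of the hydrogen member, 60%, is smaller than that at the transition state of the methoxy member, 68%.

What of the bond on the neighbouring carbon? For C7-H7 this level gives that the share of its change in bond order that C7-H7 has made at the transition state of the methoxy member, 72%, is larger than that at the transition state of the hydrogen member, 65%. Within the methoxy member, C7-H7 and C1-H7 are about equally far along at the transition state of the methoxy member.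

What does the average over the two bonds say? By the calculation, the mean share of their change in bond order that the two forming and breaking bonds have made at the transition state of the hydrogen member, 62%, is smaller than that at the transition state of the methoxy member, 70%. As to the place of the saddle point on the path, the transition state is late in both members.

How evenly do the two bonds change? At this level, the synchronicity at the transition state of the hydrogen member, 0.96, and that at the transition state of the methoxy member, 0.97, are about the same.

Where does the step end? For the products the calculation gives that the reaction energy in electronic energy between the minima at the two ends of the path at ωB97M-V/def2-TZVP//B3LYP-D3(BJ)/def2-SVP in the gas phase for the methoxy member, 71.6 kcal/mol, is higher than that for the hydrogen member, 67.8 kcal/mol.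

What do the barriers look like at the level of the geometries themselves? There the calculation gives a barrier of 82.8 kcal/mol at B3LYP-D3(BJ)/def2-SVP for the hydrogen member and a barrier of 82.6 kcal/mol at B3LYP-D3(BJ)/def2-SVP for the methoxy member.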